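Notes to self, reading the drawing. On the left, `C[c:10]1[n:7][n:2][cH:1][n:3][n:6]1` carries a methyl group on C10 and a hydrogen on C1, and each of these two carbons has two ring nitrogens as neighbours: N7 and N6 at C10, N2 and N3 at C1. Its partner `COC(=O)[C:11]#[C:4]C(F)(F)F` has the ester group on C11 and the trifluoromethyl group on C4, the two alkyne carbons. On the right stands one molecule, `COC(=O)[C:11]1=[C:4](C(F)(F)F)[C@@H:1]2[N:2]=[N:7][C@@:10]1(C)[N:6]=[N:3]2`. The step drawn here, read from left to right, is a Diels-Alder reaction of an azine with an alkyne.

The ring on the left has six atoms, four nitrogens and two carbons, with a pair of nitrogens between the two carbons on each way round. Two bonds form, and no bond breaks. C10-C11 is new: it joins the carbon with the methyl group to the carbon with the ester group. C1-C4 is new as well: it joins the carbon with the hydrogen to the carbon with the trifluoromethyl group. C11-C4, drawn triple on the left, is drawn double on the right. N7-N2 and N6-N3 are each drawn as a double bond on the right, while C10-N7, C10-N6, N2-C1 and N3-C1 are each drawn as a single bond there. C10 now has four neighbours: the methyl carbon, C11, N7 and N6. C1 has the hydrogen, C4, N2 and N3. The product is bicyclic, with C1 and C10 as bridgeheads, linked by three bridges of two atoms each: N7-N2, N6-N3 and C11-C4. Both bridgeheads are drawn with a defined configuration.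

The energies are electronic, in the gas phase; the geometries come from B3LYP-D3(BJ)/def2-SVP and stay the same at both levels; by reaction energy is meant the difference between the separate, relaxed molecules of the two sides. For this step the calculation gives a reaction energy of -47.8 kcal/mol at B3LYP-D3(BJ)/def2-SVP and of -40.4 kcal/mol at B3LYP-D3(BJ)/def2-TZVP; the shift is +7.4 kcal/mol. For this class (182 counted steps), the median shift is +5.2 kcal/mol, with eight of ten between +4.1 kcal/mol and +6.1 kcal/mol; among those counted, this step lies over that span. With a further step of this class in hand, its reaction energy at B3LYP-D3(BJ)/def2-SVP plus 5.2 kcal/mol stands for the one at B3LYP-D3(BJ)/def2-TZVP, give or take 1.1 kcal/mol (how far that span reaches from its median); the margin tells how well the one level can stand in for the other in this class, not how accurate either is. Worked on this step, -47.8 kcal/mol plus 5.2 kcal/mol makes -42.6 kcal/mol; the calculation at B3LYP-D3(BJ)/def2-TZVP has -40.4 kcal/mol, 2.2 kcal/mol away, outside the margin; taken over unchanged, the value at B3LYP-D3(BJ)/def2-SVP would lie 7.4 kcal/mol from the one at B3LYP-D3(BJ)/def2-TZVP.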